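`[N-:4]=[N+:3]=[O:1].COC(OC)[CH:5]=[C:9](C)C`

The ring in which the bonds change has five atoms, O1, N3, N4, C9 and C5, and it closes in the reaction as drawn: `[N-:4]=[N+:3]=[O:1].COC(OC)[CH:5]=[C:9](C)C>>COC(OC)[C@H:5]1[O:1][N:3]=[N:4][C:9]1(C)C`. The step drawn here, read from left to right, is a 1,3-dipolar cycloaddition of nitrous oxide to an alkene.

Two molecules stand on the left. The first is nitrous oxide, a chain of three atoms with N3 at its centre, drawn with a positive formal charge, the terminal nitrogen N4, drawn with a negative formal charge, and the terminal oxygen O1. The second is an open-chain alkene, the dimethyl acetal of an unsaturated aldehyde, and its reacting carbons are C5 and C9. The acetal carbon, with its two methoxy groups, stands on C5, and C5 also bears one hydrogen; C9 bears two methyl groups. One molecule stands on the right, an oxadiazoline that carries no formal charges. Two bonds form. O1-C5 is a new bond from the oxygen end of nitrous oxide to the alkene carbon that bears the acetal group, and N4-C9 is a new bond from the nitrogen end to the alkene carbon that bears the two methyl groups. C5-C9 drops to a single bond, and O1-N3 drops to a single bond. In the product, C9 is a ring carbon with four bonds to carbon and nitrogen, and C5 is drawn as a stereocentre.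

Each reaction energy is the difference between the separate, relaxed molecules of the two sides: what the product side has, less what the reactant side has; energies, geometries and harmonic frequencies alike come from B3LYP-D3(BJ)/def2-SVP, gas phase; in this class two molecules become one. This step's reaction energy is -10.9 kcal/mol in electronic energy and -7.9 kcal/mol with zero-point energy: a correction of +3.0 kcal/mol. Every vibration keeps some energy even at absolute zero, its zero-point energy; two molecules end as one, so free motion has turned into further vibrations, and the product side holds more zero-point energy. Leaving the class aside and counting all 22,029 computed steps in which two molecules become one, none larger than 28 non-hydrogen atoms, the corrections have their median at +4.5 kcal/mol; +3.4 kcal/mol to +5.6 kcal/mol holds four in five; without a class to go by, the estimate is the electronic reaction energy plus 4.5 kcal/mol, give or take 1.1 kcal/mol. That count is mostly of cycloadditions, though, and a whole class of any kind can lie outside its margin. Narrowed to this class (152 counted steps) the median correction is +3.0 kcal/mol and four in five fall between +2.5 kcal/mol and +3.4 kcal/mol; this step lies inside that range. Knowing the class sharpens the estimate: add 3.0 kcal/mol to the electronic reaction energy of a further step to reach the one with zero-point energy, margin 0.5 kcal/mol (how far that range reaches from its median); both margins are on the correction between the two kinds of energy, neither on the level's own error. On this step the coarser rule gives -6.4 kcal/mol against -7.9 kcal/mol computed: 1.5 kcal/mol apart, outside the coarser rule's margin of 1.1 kcal/mol. The class's rule on this step: -10.9 kcal/mol plus 3.0 kcal/mol gives -7.9 kcal/mol, which is the computed value to the tenth; of the two the class's rule lands nearer.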